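Let us begin with what the drawing gives us. We have two open chains, `[CH2:9]=[CH:1]/[CH:3]=[CH:2]\[CH:5]=[C:10]=O` and `[CH2:9]=[CH:1]/[CH:3]=[CH:2]\[C:5](=[C:10]=[O:8])C(F)(F)F`. Each has a ketene at one end and a methylene end at the other. C9 is the methylene carbon and C10 the central ketene carbon, and the new bond C10-C9 forms between them. The products are drawn as six-membered rings, `O=C1C=CC=CC1` and `O=C1CC=CC=C1C(F)(F)F`.

Around the chain, the other bonds shift as well. C5-C2 rises to a double bond, and C3-C1 rises to a double bond. C10-C5, C2-C3 and C1-C9 each drop to a single bond.

Now the one change. C5 carries a hydrogen in one member and a trifluoromethyl group in the other. C5 is bonded directly to C10, and the group therefore sits next to an atom that gains a bond.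

What might this group do? The forecaster reasoned that C5 would carry negative character in the ketene. It reasoned that a strongly withdrawing trifluoromethyl group would stabilize that character in the reactant. The forecaster expected C5 to lose its ketene character as the ring forms, and it judged that the stabilization would be largely forfeited at the transition state. The forecaster thought that a more electrophilic C10 would offset this only in part. The forecaster expected the hydrogen member to have the lower barrier, and it guessed a size for the gap.

What follows is electronic energy at ωB97M-V/def2-TZVP on geometries from B3LYP-D3(BJ)/def2-SVP in the gas phase wherever nothing else is named, with each barrier counted from the reactant at its lowest located minimum. The direction first: the blind forecast that the hydrogen member would have the lower barrier does not hold: the barrier in electronic energy above the reactant at its lowest located minimum at ωB97M-V/def2-TZVP//B3LYP-D3(BJ)/def2-SVP in the gas phase for the trifluoromethyl member, 12.6 kcal/mol, is lower than that for the hydrogen member, 13.8 kcal/mol. The blind forecast of 2.0 kcal/mol for the gap by which the hydrogen member would lie below the other, both barriers taken in electronic energy above the reactant at its lowest located minimum at ωB97M-V/def2-TZVP//B3LYP-D3(BJ)/def2-SVP in the gas phase, came out 3.2 kcal/mol too large. Stated as one difference, the barrier in electronic energy above the reactant at its lowest located minimum at ωB97M-V/def2-TZVP//B3LYP-D3(BJ)/def2-SVP in the gas phase of the trifluoromethyl member lies 1.2 kcal/mol below that of the hydrogen member.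

What do we see when we put the two transition states next to each other? By bond order is meant the Wiberg bond order in the IAO basis, at B3LYP-D3(BJ)/def2-SVP. The bond to ask about is the new one, right beside the carbon that carries the group. For C10-C9, the two members are about the same in the C10-C9 distance and the share of its change in bond order that C10-C9 has made, all at the transition state. On the position along the path, the transition state is early in both members.

Where does each step end? At the ring, the reaction energy in electronic energy between the separate, relaxed molecules of the two sides at ωB97M-V/def2-TZVP//B3LYP-D3(BJ)/def2-SVP in the gas phase for the trifluoromethyl member, -27.8 kcal/mol, is lower than that for the hydrogen member, -26.1 kcal/mol.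

Finally, for the barriers, the barrier in electronic energy above the reactant at its lowest located minimum at B3LYP-D3(BJ)/def2-SVP in the gas phase for the hydrogen member, 11.3 kcal/mol, is higher than that for the trifluoromethyl member, 9.9 kcal/mol.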